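`C[B:1](C)[O:7][C:8](c1cccc(C#N)c1)=[CH2:4].[CH2:3]=[O:2]`

Question: how high are the barriers of the seven members of this reaction, which differ in the group on C8, and which other computed quantities change from member to member beside them?

As drawn, C8 carries the varied group, the oxygen O7 and the methylene carbon C4, to which it is doubly bonded. O7 bears the boron atom B1 with its two methyl groups. The partner is a small molecule in which the carbon C3 is doubly bonded to the oxygen O2. The 3-cyanophenyl member stands for all seven: `C[B:1](C)[O:7][C:8](c1cccc(C#N)c1)=[CH2:4].[CH2:3]=[O:2]>>C[B:1](C)[O:2][CH2:3][CH2:4][C:8](c1cccc(C#N)c1)=[O:7]`.

Three bonds are drawn to change in every member. C4-C3 forms, B1-O2 forms and O7-B1 breaks. C8-O7 rises to a double bond, C4-C8 drops to a single bond, and O2-C3 drops to a single bond. The atoms B1, O2, C3, C4, C8 and O7 make up a ring of six atoms at the transition state.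

The varied group stands outside that ring, bound directly to its atom C8. Three groups of members can be read off the drawings. In the first, C8 bears a carbon ring with hydrogen or fluorine alone: the phenyl member `[CH2:4]=[C:8]([O:7][B:1](C)C)c1ccccc1`, the 3,5-difluorophenyl member `[CH2:4]=[C:8]([O:7][B:1](C)C)c1cc(F)cc(F)c1` and the pentafluorophenyl member `[CH2:4]=[C:8]([O:7][B:1](C)C)c1c(F)c(F)c(F)c(F)c1F`, which has fluorine on both atoms next to the ring carbon bound to C8. In the second, the ring bears one cyano group at the position that the name gives: the 3-cyanophenyl and 4-cyanophenyl members. The third holds the two remaining members: in the 4-pyridyl member `[CH2:4]=[C:8]([O:7][B:1](C)C)c1ccncc1` a ring nitrogen stands opposite the carbon bound to C8, and in the dimethoxymethyl member `[CH2:4]=[C:8]([O:7][B:1](C)C)C(OC)OC` C8 bears an open group, one carbon with two methoxy groups.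

How high is the climb? The level is ωB97M-V/def2-TZVP//B3LYP-D3(BJ)/def2-SVP in the gas phase, the energies are given in electronic energy and a barrier is counted from the separated molecules, unless something else is named. Within the first group, the barrier in electronic energy above the separated molecules at ωB97M-V/def2-TZVP//B3LYP-D3(BJ)/def2-SVP in the gas phase for the 3,5-difluorophenyl member, 0.3 kcal/mol, and that for the phenyl member, 0.1 kcal/mol, are about the same. The fluorine-rich ring of that group comes out with a barrier for the pentafluorophenyl member of 1.5 kcal/mol in electronic energy above the separated molecules at ωB97M-V/def2-TZVP//B3LYP-D3(BJ)/def2-SVP in the gas phase. Within the second group, the barrier in electronic energy above the separated molecules at ωB97M-V/def2-TZVP//B3LYP-D3(BJ)/def2-SVP in the gas phase for the 3-cyanophenyl member, 0.3 kcal/mol, and that for the 4-cyanophenyl member, 0.5 kcal/mol, are about the same. Within the third group, the barrier in electronic energy above the separated molecules at ωB97M-V/def2-TZVP//B3LYP-D3(BJ)/def2-SVP in the gas phase for the dimethoxymethyl member, 1.1 kcal/mol, and that for the 4-pyridyl member, 0.6 kcal/mol, are about the same. The series as a whole covers a range of 1.4 kcal/mol between the lowest and the highest value of the barrier in electronic energy above the separated molecules at ωB97M-V/def2-TZVP//B3LYP-D3(BJ)/def2-SVP in the gas phase in the series.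

Next comes the question of how far the bonds have changed at the saddle point. By bond order is meant the Wiberg bond order in the IAO basis, by charge the IAO charge, at B3LYP-D3(BJ)/def2-SVP. To begin with the position on the path, the transition state is early in all seven members. Going through the first group, on average the three forming and breaking bonds stand at 24% of their change in bond order at the transition state of the phenyl member, on average the three forming and breaking bonds stand at 27% of their change in bond order at the transition state of the 3,5-difluorophenyl member, and on average the three forming and breaking bonds stand at 33% of their change in bond order at the transition state of the pentafluorophenyl member. In the second group, on average the three forming and breaking bonds stand at 28% of their change in bond order at the transition state of the 3-cyanophenyl member, and on average the three forming and breaking bonds stand at 28% of their change in bond order at the transition state of the 4-cyanophenyl member. In the third group, on average the three forming and breaking bonds stand at 28% of their change in bond order at the transition state of the 4-pyridyl member, and on average the three forming and breaking bonds stand at 29% of their change in bond order at the transition state of the dimethoxymethyl member.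

How evenly do the bonds change? The first group shows a synchronicity of 0.68 at the transition state of the phenyl member, a synchronicity of 0.70 at the transition state of the 3,5-difluorophenyl member and a synchronicity of 0.75 at the transition state of the pentafluorophenyl member. The second group shows a synchronicity of 0.70 at the transition state of the 3-cyanophenyl member and a synchronicity of 0.70 at the transition state of the 4-cyanophenyl member. The third group shows a synchronicity of 0.70 at the transition state of the 4-pyridyl member and a synchronicity of 0.74 at the transition state of the dimethoxymethyl member.

Which of the two new bonds has come further? Taking the phenyl member, B1-O2 is further along than C4-C3 at the transition state of the phenyl member. The dimethoxymethyl member gives the same kind of answer: at the transition state of the dimethoxymethyl member, C4-C3 is less advanced than B1-O2. The pentafluorophenyl member has two facts of its own to add. B1-O2 is further along than C4-C3 at the transition state of the pentafluorophenyl member, and B1-O2 is further along than O7-B1 at the transition state of the pentafluorophenyl member.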